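`F/[CH:4]=[CH:9]/[CH:7]=[CH2:2].Clc1ccccc1[CH:8]=[O:5]`

What stays the same? Both reactions start from the same diene, `F/[CH:4]=[CH:9]/[CH:7]=[CH2:2]`. Both bring it an aldehyde, with C8 double-bonded to O5. The 2-chlorophenyl case, written out, is `F/[CH:4]=[CH:9]/[CH:7]=[CH2:2].Clc1ccccc1[CH:8]=[O:5]>>F[C@H:4]1[CH:9]=[CH:7][CH2:2][C@H:8](c2ccccc2Cl)[O:5]1`.

I read the drawing. Two bonds form: C2-C8 and C4-O5. The product ring has six atoms: O5, C4, C9, C7, C2, C8. C7-C9 rises to a double bond. C2-C7 drops to a single bond. C9-C4 drops to a single bond. C8-O5 drops to a single bond. All of this holds for both reactions.

Now the one change. The propyl member brings `CCC[CH:8]=[O:5]`, with a propyl group on C8 where the other member has the 2-chlorophenyl group. The varied group stands directly on C8, an atom that gains a bond.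

That gives me my questions. What does this swap do to the barrier? How far has each new bond come at the transition state? What charge does C8 carry there? Where does the step end?

I fix the convention before any energy: unless the sentence names something else, read every energy as electronic energy at ωB97M-V/def2-TZVP on geometries from B3LYP-D3(BJ)/def2-SVP in the gas phase and every barrier as measured from the separated molecules. The members are compared by their exo transition states, and the endo ones are left out. For the barrier of this step, from the 2-chlorophenyl member to the propyl member the barrier in electronic energy above the separated molecules at ωB97M-V/def2-TZVP//B3LYP-D3(BJ)/def2-SVP in the gas phase goes up by 2.6 kcal/mol, from 21.8 kcal/mol to 24.4 kcal/mol.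

Next, each transition state. For the bonds and atoms there, charges are IAO charges and bond orders are Wiberg bond orders in the IAO basis, at B3LYP-D3(BJ)/def2-SVP. On the place along the path, the transition state is early in both members.

I take C2-C8 to begin with. It ends on the carbon that bears the group. The two members are about the same in the share of its change in bond order that C2-C8 has made, the charge on C2, the charge on C4 and the charge on O5, all at the transition state.

Then C4-O5, the bond from O5 to the carbon with the fluorine. How far has it come in each member? The share of its change in bond order that C4-O5 has made at the transition state of the propyl member, 30%, is smaller than that at the transition state of the 2-chlorophenyl member, 36%.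

Back to C8 itself, the atom that bears the group. What charge does it carry in each member? The charge on C8 at the transition state of the 2-chlorophenyl member, 0.14 e, is more negative than that at the transition state of the propyl member, 0.18 e.

Now the end of the step. Both products have the new ring, and I compare the two. The reaction energy in electronic energy between the separate, relaxed molecules of the two sides at ωB97M-V/def2-TZVP//B3LYP-D3(BJ)/def2-SVP in the gas phase for the 2-chlorophenyl member, -35.4 kcal/mol, and that for the propyl member, -36.2 kcal/mol, are about the same.

Now the two barriers again. The barrier in electronic energy above the separated molecules at B3LYP-D3(BJ)/def2-SVP in the gas phase for the 2-chlorophenyl member, 16.6 kcal/mol, is lower than that for the propyl member, 19.9 kcal/mol.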